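`[H]/[N:3]=[C:7](\C)C(O)N[CH2:2][CH3:9]`

Six atoms carry everything that changes in this step: H2, C2, C9, H9, N3 and C7. At the saddle point these reacting atoms form a ring of six, and the two hydrogens pass across it from one end of the molecule to the other.

What does the reactant offer? In `[H]/[N:3]=[C:7](\C)C(O)N[CH2:2][CH3:9]` an ethyl group sits on the amine nitrogen, and an imine carbon, C7, stands two atoms away from that nitrogen along the chain. The ethyl group holds H2 on C2 and H9 on C9. The imine holds N3 doubly bonded to C7.

Which bonds must change to reach `C[CH:7](C(O)N[CH:2]=[CH2:9])[NH2:3]`? C2-H2 breaks and C9-H9 breaks. C7-H2 forms and N3-H9 forms. C2-C9 rises to a double bond, while C7-N3 drops to a single bond. The ethyl group ends as a vinyl group and the imine ends as a primary amine, all in the same step.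

Where do the geometries come from? The saddle point and the minima on both sides of it were optimised at B3LYP-D3(BJ)/def2-SVP in the gas phase; each further level is a single point on those structures. As a convention for what comes next, unless something else is named, an energy here is an electronic energy at B3LYP-D3(BJ)/def2-SVP in the gas phase, and a barrier is counted from the minimum at the reactant end of the path.

How high is the barrier for moving two hydrogens across the ring, and what does each level make of it? For this transfer, with the saddle point and the minima on both sides kept as optimised at B3LYP-D3(BJ)/def2-SVP, the barrier in electronic energy above the minimum at the reactant end of the path in the gas phase comes to 63.3 kcal/mol at B3LYP-D3(BJ)/def2-SVP, 71.0 kcal/mol at M06-2X/def2-TZVP and 70.1 kcal/mol at ωB97M-V/def2-TZVP.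

What does the step cost or return between its two ends? On the optimisation's own footing the calculation finds a 6.5 kcal/mol reaction energy in electronic energy between the minima at the two ends of the path at B3LYP-D3(BJ)/def2-SVP in the gas phase. The second level in the series yields a 5.3 kcal/mol reaction energy in electronic energy between the minima at the two ends of the path at M06-2X/def2-TZVP//B3LYP-D3(BJ)/def2-SVP in the gas phase. From the third level comes a 6.2 kcal/mol reaction energy in electronic energy between the minima at the two ends of the path at ωB97M-V/def2-TZVP//B3LYP-D3(BJ)/def2-SVP in the gas phase.

How does each of the other levels stand against the one that found the geometries? Taking them in the same order, in electronic energy in the gas phase, the change from B3LYP-D3(BJ)/def2-SVP to M06-2X/def2-TZVP//B3LYP-D3(BJ)/def2-SVP raises the barrier, counted from the minimum at the reactant end of the path, by 7.7 kcal/mol. For the remaining level, in electronic energy in the gas phase, the change from B3LYP-D3(BJ)/def2-SVP to ωB97M-V/def2-TZVP//B3LYP-D3(BJ)/def2-SVP raises the barrier, counted from the minimum at the reactant end of the path, by 6.9 kcal/mol.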